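Start with the groups on the open chain `[H]/[N:7]=[CH:3]/[CH:4](C)[CH2:2][CH2:1]N`. At one end stands an imine: N7 carries a hydrogen and is double-bonded to C3, which carries a hydrogen of its own. Next along the chain comes C4, bearing a methyl group and a hydrogen. C2 is a methylene link between C4 and C1. At the other end, C1 bears an amino group and two hydrogens, and one of those hydrogens is H1. What does the whole step look like as drawn? Here it is: `[H]/[N:7]=[CH:3]/[CH:4](C)[CH2:2][CH2:1]N>>C/[CH:4]=[CH:3]\[NH2:7].N[CH:1]=[CH2:2]`. Its class: steps of two public data sets, computed anew, in which bonds between the same elements form, break and change their order in the same pattern.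

So what happens to this one molecule? It comes apart into two. Which bonds break? Two of them: H1-C1 breaks, and C4-C2 breaks, and that second break separates the chain between C4 and C2. Which bond forms? One: N7-H1 forms, so H1 passes from carbon C1 to nitrogen N7. Three bonds change their order as drawn. C1-C2 rises to a double bond. C3-C4 rises to a double bond. N7-C3 drops to a single bond. Where do the atoms stand at the saddle point? There N7, C3, C4, C2, C1 and H1 form a ring of six atoms, the reacting atoms of the step. And what is new in the products? You now have two enamines. In `C/[CH:4]=[CH:3]\[NH2:7]` the new double bond joins C3 to C4, with the methyl group on C4 and an amino group at N7. In `[CH2:2]=[CH:1]N` the new double bond joins C1 to C2, with the original amino group on C1 and a methylene end at C2.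

Geometries from B3LYP-D3(BJ)/def2-SVP; on them electronic energies in the gas phase, barriers from the minimum at the reactant end of the path. From M06-2X/def2-TZVP to ωB97M-V/def2-TZVP this step's barrier goes from 55.9 kcal/mol to 57.9 kcal/mol: by +2.0 kcal/mol. The class's own record, 41 steps computed alike: a median move of +1.7 kcal/mol, eight of ten from +0.6 kcal/mol to +2.3 kcal/mol: this step lies inside that span. The barrier at M06-2X/def2-TZVP with the class's median added came within 1.1 kcal/mol of the barrier at ωB97M-V/def2-TZVP in eight of ten or more of these steps: allow for as much on a next step of the class. This step's own sum, 57.6 kcal/mol, misses its barrier at ωB97M-V/def2-TZVP by 0.3 kcal/mol: within the allowance; taken as it is, the barrier at M06-2X/def2-TZVP misses that at ωB97M-V/def2-TZVP by 2.0 kcal/mol; this step is one of the 41 steps counted.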